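The ethyl member: `CC/[C:9]([CH3:5])=[CH:7]/[CH:3]=[O:1]>>CC[C:9](=[CH2:5])/[CH:7]=[CH:3]\[OH:1]`. The 3-(trifluoromethyl)phenyl member: `FC(F)(F)c1cccc(/[C:9]([CH3:5])=[CH:7]/[CH:3]=[O:1])c1>>FC(F)(F)c1cccc([C:9](=[CH2:5])/[CH:7]=[CH:3]\[OH:1])c1`. Read from left to right, both reactions drawn here are of one class: each is a [1,5] sigmatropic shift of hydrogen from a methyl group, cis to the carbonyl group, to the oxygen of an enone or enal, giving a dienol.

Shared by both members: the reacting chain O1, C3, C7, C9, C5, with H5 on C5 in the reactant. Each reactant is an enal. C3 is the aldehyde carbon, double-bonded to O1, and C7 is double-bonded to C9. C9 carries the methyl carbon C5 and one other group. In both reactions H5 shifts from carbon to oxygen: H5-C5 breaks and H5-O1 forms. Along the chain, C5-C9 rises to a double bond and C9-C7 drops to a single bond. C7-C3 rises to a double bond and C3-O1 drops to a single bond.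

The one change between the members is that other group on C9. In the ethyl member it is a two-carbon chain, joined to C9 through its methylene carbon. In the 3-(trifluoromethyl)phenyl member it is a benzene ring, joined to C9 through a ring carbon, with the trifluoromethyl group at the meta position of that ring. Either way the group sits directly on C9, a chain atom that keeps its neighbours, next to C5, the carbon whose bond to H5 breaks. Each product is a dienol, with H5 in a hydroxy group on C3, C5 as a methylene end on C9, and the varied group on C9.

At 1.0 kcal/mol or less a gap counts as too close to call; each structure is optimised at B3LYP-D3(BJ)/def2-SVP, and the harmonic frequencies are computed on it at the same level; all barriers here come from one level, B3LYP-D3(BJ)/def2-SVP, in the gas phase; the zero of both barriers is the reactant at its lowest located minimum; a zero-point-corrected energy holds the electronic energy and the zero-point energy of the harmonic vibrations. The ethyl member's barrier stands at 27.8 kcal/mol and the 3-(trifluoromethyl)phenyl member's at 26.2 kcal/mol in electronic energy; between the two lies a gap of 1.6 kcal/mol, the 3-(trifluoromethyl)phenyl member being the lower. The barriers in the zero-point-corrected energy are 25.3 kcal/mol for the ethyl member and 23.7 kcal/mol for the 3-(trifluoromethyl)phenyl member; the gap is 1.6 kcal/mol, and the lower barrier is the 3-(trifluoromethyl)phenyl member's. The change from electronic energy to the zero-point-corrected energy moves the ethyl member's barrier by -2.5 kcal/mol and the 3-(trifluoromethyl)phenyl member's by -2.5 kcal/mol: taken as the 3-(trifluoromethyl)phenyl member's barrier less the ethyl member's, the gap is -1.6 kcal/mol before the change and after, the same to the tenth. Across 93 counted pairs of 86 reactions in this class, a barrier's move has a median size of 2.6 kcal/mol, a gap's move one of 0.1 kcal/mol, and eight of ten gaps move by no more than 0.1 kcal/mol; counted over the 36 pairs whose gap is called in electronic energy: the same order in the zero-point-corrected energy in 34, the other order in none, too close to call in 2; the count takes in this pair too. Should a further pair of this class come up, what the gap is in electronic energy serves as the estimate in the zero-point-corrected energy, and eight of ten stay within 0.1 kcal/mol of that; a barrier by itself moves by 2.6 kcal/mol in the median, at least twice as far as a gap (0.1 kcal/mol); these numbers are on the change of the kind of energy alone, not on how true the harmonic treatment is. With 0.0 kcal/mol, the move of this pair's gap lies within the allowance of 0.1 kcal/mol; the pair's order holds: the 3-(trifluoromethyl)phenyl member has the lower barrier in electronic energy and in the zero-point-corrected energy.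

How often such an estimate holds was counted on some computed cases of the class; for further cases it may hold less often.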